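Start with what is drawn. The nitrone `C1CC1[N+:6](=[CH2:7])[O-:5]` has a cyclopropyl group on N6, and N6 carries a formal plus charge. O5 stands on N6 with a formal minus charge, and C7 is a bare methylene end, double-bonded to N6. The partner `N#CC[C:3]#[CH:4]` is a terminal alkyne. C3 carries the cyanomethyl group, with a methylene between the triple bond and the cyano group, and C4 carries a single hydrogen. The nitrone ends C7 and O5 therefore meet two different alkyne carbons, and two pairings are open.

The substituted carbon at carbon path joins C7 to C3 and O5 to C4: `C1CC1[N+:6](=[CH2:7])[O-:5].N#CC[C:3]#[CH:4]>>N#CC[C:3]1=[CH:4][O:5][N:6](C2CC2)[CH2:7]1`. The substituted carbon at oxygen path joins C7 to C4 and O5 to C3: `C1CC1[N+:6](=[CH2:7])[O-:5].N#CC[C:3]#[CH:4]>>N#CC[C:3]1=[CH:4][CH2:7][N:6](C2CC2)[O:5]1`. Either way two bonds form, and a ring of five atoms closes from C7, N6, O5 and the two alkyne carbons. C7-N6 drops to a single bond in both products. C3-C4 goes from triple to double as drawn. The cyclopropyl group stays on N6 and the cyanomethyl group stays on C3, so the products differ in what C3 is bonded to: C7 in the first, O5 in the second.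

What would one guess from the structures alone? The forecaster reasoned that the cyano group would act on the triple bond weakly through the methylene. It reasoned that the alkyne would stay close to an ordinary terminal one. The forecaster expected the main interaction to run from the filled orbital of the nitrone into the empty orbital of the alkyne. It expected the large coefficients on C7 and C4 (mistakenly for C7, since a nitrone's highest filled orbital has its larger coefficient on the oxygen), and it reasoned that these two carbons would pair. That pairing would leave O5 with C3. The forecaster thought that making the carbon-carbon bond at substituted C3 would cost a bit extra. It thought that the pull of the cyano group would also make C3 slightly attractive to C7, and it reasoned that the two barriers would stay close. The forecaster expected that the substituted carbon at oxygen path would have the lower barrier, and it judged that a definite gap would separate the two.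

Energies are given in electronic energy at ωB97M-V/def2-TZVP//B3LYP-D3(BJ)/def2-SVP in the gas phase and a barrier is counted from the separated molecules, unless something else is named. On the order of the two barriers, the blind forecast that the substituted carbon at oxygen path would have the lower barrier holds: the barrier in electronic energy above the separated molecules at ωB97M-V/def2-TZVP//B3LYP-D3(BJ)/def2-SVP in the gas phase on the substituted carbon at carbon path, 12.3 kcal/mol, is higher than that on the substituted carbon at oxygen path, 10.3 kcal/mol. The blind forecast of 2.0 kcal/mol for the gap by which the substituted carbon at oxygen path would lie below the other, both barriers taken in electronic energy above the separated molecules at ωB97M-V/def2-TZVP//B3LYP-D3(BJ)/def2-SVP in the gas phase, came out exactly right, which counts as a hit.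

The substituted carbon at oxygen path is favoured over the substituted carbon at carbon path, of the paths computed. In numbers, the barrier in electronic energy above the separated molecules at ωB97M-V/def2-TZVP//B3LYP-D3(BJ)/def2-SVP in the gas phase of the substituted carbon at carbon path lies 2.0 kcal/mol above that of the substituted carbon at oxygen path.

Next come the saddle points themselves, and for those a note on the scheme: the bond orders are of Wiberg's kind, in the IAO basis and the charges are IAO charges, at B3LYP-D3(BJ)/def2-SVP. Each transition state has the reacting atoms in a ring of five. What should I look at on each path? The two bonds that form. The substituted carbon at carbon path has 2.16 Å for C7-C3 and 2.09 Å for O5-C4 at the transition state of the substituted carbon at carbon path. The substituted carbon at oxygen path has 2.15 Å for C7-C4 and 2.13 Å for O5-C3 at the transition state of the substituted carbon at oxygen path. The transition state is early in both paths.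

Now the charges. On the nitrone side, the charge on C7 at the transition state of the substituted carbon at oxygen path, -0.18 e, and that at the transition state of the substituted carbon at carbon path, -0.19 e, are about the same. At its oxygen, the charge on O5 at the transition state of the substituted carbon at oxygen path, -0.45 e, is more negative than that at the transition state of the substituted carbon at carbon path, -0.42 e. The alkyne carbons come next, path by path. The substituted carbon at oxygen path carries -0.25 e on C4 at the transition state of the substituted carbon at oxygen path and 0.02 e on C3. The substituted carbon at carbon path carries -0.09 e on C3 at the transition state of the substituted carbon at carbon path and -0.15 e on C4.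

Past the saddle points come the products: the reaction energy in electronic energy between the separate, relaxed molecules of the two sides at ωB97M-V/def2-TZVP//B3LYP-D3(BJ)/def2-SVP in the gas phase on the substituted carbon at oxygen path, -55.4 kcal/mol, is lower than that on the substituted carbon at carbon path, -53.2 kcal/mol. A final comparison, back on the barriers: the barrier in electronic energy above the separated molecules at B3LYP-D3(BJ)/def2-SVP in the gas phase on the substituted carbon at carbon path, 7.5 kcal/mol, is higher than that on the substituted carbon at oxygen path, 5.4 kcal/mol.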